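`[CH:5]#[N+:3][S-:2].CS[CH:1]=[CH2:7]>>CS[C@H:1]1[CH:5]=[N:3][S:2][CH2:7]1`

`Clc1ccccc1[C:5]#[N+:3][S-:2].CS[CH:1]=[CH2:7]>>CS[C@H:1]1[C:5](c2ccccc2Cl)=[N:3][S:2][CH2:7]1`

The pair shown is made of two reactions of a single class: from left to right as drawn, a 1,3-dipolar cycloaddition of a nitrile sulfide to an alkene each time.

The hydrogen member and the 2-chlorophenyl member differ in one group, the one on C5: a hydrogen atom in the hydrogen member, and in the 2-chlorophenyl member a benzene ring bonded to C5 through one ring carbon, with a chlorine atom on the adjacent ring carbon. On the left-hand side of each reaction stand two molecules. One is the nitrile sulfide, an open chain of C5, N3 and S2 with a formal positive charge on N3 and a formal negative charge on S2. The other, common to both members, is the alkene, with a methylthio group on C1 and a methylene end at C7. On the right-hand side stands one molecule with a five-membered ring. Its ring runs C1, C5, N3, S2, C7 and back to C1. Two bonds form, C5-C1 and S2-C7. C5-N3, triple on the left-hand side, is double on the right-hand side, and C1-C7 drops to a single bond. The formal charges on N3 and S2 are gone there. No bond breaks outright. C5 is one of the atoms whose bonds change, so the varied group stands directly on such an atom on both sides: at the end of the chain on the left, and on the ring carbon between N3 and C1 on the right.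

Which member has the lower, that is the more negative, reaction energy is said only for differences above 1.0 kcal/mol; structures are not part of the comparison: reactants and products are the gas-phase ones in both media; either member's reaction energy is a difference between the separate, relaxed molecules of the two sides: right-hand side less left-hand side; the level B3LYP-D3(BJ)/def2-SVP and electronic energy are common to the four reaction energies. In the gas phase, -46.0 kcal/mol is computed as the reaction energy of the hydrogen member, -42.4 kcal/mol as that of the 2-chlorophenyl member: the hydrogen member is lower in reaction energy by 3.6 kcal/mol. The reaction energies in a conductor-like polarizable continuum model of acetonitrile are -43.6 kcal/mol (the hydrogen member) and -40.3 kcal/mol (the 2-chlorophenyl member): the hydrogen member is lower in reaction energy by 3.3 kcal/mol. The difference, the 2-chlorophenyl member's reaction energy less the hydrogen member's, is what a formal exchange would cost or give: the 2-chlorophenyl member's reaction forwards together with the hydrogen member's backwards. Putting the conductor-like model of acetonitrile in place of the gas phase shifts the hydrogen member's reaction energy by +2.4 kcal/mol and the 2-chlorophenyl member's by +2.1 kcal/mol; the difference reads +3.6 kcal/mol in the gas phase and +3.3 kcal/mol in the conductor-like model of acetonitrile and so changes by 0.3 kcal/mol. The count for this class covers 1,131 pairs built from 621 reactions: one reaction energy shifts by 2.7 kcal/mol and a pair's difference by 0.8 kcal/mol (median sizes); in eight pairs out of ten the difference changes by 1.6 kcal/mol at most; for the 879 pairs that can be ranked in the gas phase, the ranking in the conductor-like model of acetonitrile is the same in 811, reversed in 2 and too close to call in 66; that count includes this pair. If a further pair from the class is to be judged, the difference in the gas phase is kept as the estimate in the conductor-like model of acetonitrile, with 1.6 kcal/mol either way covering eight cases out of ten; in 811 of the 879 ranked pairs the lower member stays the same; the 0.8 kcal/mol of a difference compares with 2.7 kcal/mol for a reaction energy on its own: at least double; the counts compare one setting with the other and give no verdict on the continuum model. This pair: a change of 0.3 kcal/mol in the difference, within the 1.6 kcal/mol that covers eight pairs in ten; the hydrogen member stays the lower member, in the gas phase and in the conductor-like model of acetonitrile.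

How often such an estimate holds was counted on some computed cases of the class; for further cases it may hold less often.

With the geometries unchanged, a better level, ωB97M-V/def2-TZVP, gives gas-phase reaction energies of -52.3 kcal/mol for the hydrogen member and -49.4 kcal/mol for the 2-chlorophenyl member.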